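Here is the methylthio member as drawn: `CC/[N+:2]([O-:9])=[CH:6]/c1ccccc1.CS[C:5]#[CH:8]>>CC[N:2]1[O:9][CH:8]=[C:5](SC)[C@@H:6]1c1ccccc1`. On the left stands `CC/[N+:2]([O-:9])=[CH:6]/c1ccccc1`, with an ethyl group and the oxygen O9 on N2, and a phenyl group on C6. Its partner `[CH:8]#[C:5]SC` is a terminal alkyne: C8 carries a hydrogen and C5 carries the methylthio group. In the other member `[CH:8]#[C:5]C` comes in, with a methyl group on C5. That is the one change, and it sits on an atom that gains a bond. As drawn, C6-C5 forms and O9-C8 forms, while C5-C8 drops to a double bond and C6-N2 drops to a single bond. The atoms N2, O9, C8, C5 and C6 end up in a ring of five.

The forecaster reasoned that the sulfur lone pair would raise the filled orbital of the triple bond further than a methyl group would. That should tighten the main interaction with the empty orbital of the nitrone. The forecaster expected sulfur to ease any charge or radical character left on C5 in an uneven transition structure. Against that, the lone pair should push density toward C8, and the forecaster thought that carbon would prefer the nitrone carbon to O9. The larger group would also sit at the forming bond to C6. The forecaster concluded that the gains from sulfur should outweigh these drawbacks, so the methylthio member should have the lower barrier by a reduced margin.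

The level is ωB97M-V/def2-TZVP//B3LYP-D3(BJ)/def2-SVP in the gas phase, the energies are given in electronic energy and a barrier is counted from the separated molecules, unless something else is named. On the order of the two barriers, the blind forecast that the methylthio member would have the lower barrier holds: the barrier in electronic energy above the separated molecules at ωB97M-V/def2-TZVP//B3LYP-D3(BJ)/def2-SVP in the gas phase for the methyl member, 19.3 kcal/mol, is higher than that for the methylthio member, 13.9 kcal/mol. The blind forecast of 1.5 kcal/mol for the gap by which the methylthio member would lie below the other, both barriers taken in electronic energy above the separated molecules at ωB97M-V/def2-TZVP//B3LYP-D3(BJ)/def2-SVP in the gas phase, came out 3.9 kcal/mol too small. From one member to the other, the barrier in electronic energy above the separated molecules at ωB97M-V/def2-TZVP//B3LYP-D3(BJ)/def2-SVP in the gas phase of the methylthio member lies 5.4 kcal/mol below that of the methyl member.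

Now the transition states. The varied group stands on C5, and the bond to ask about next is C6-C5. C6-C5 at the transition state of the methyl member, 2.23 Å, is shorter than that bond at the transition state of the methylthio member, 2.27 Å. At the other end of the alkyne, C8 meets O9. O9-C8 at the transition state of the methyl member, 2.03 Å, is longer than that bond at the transition state of the methylthio member, 1.96 Å.

How far has each bond come? The bond orders are of Wiberg's kind, in the IAO basis, at B3LYP-D3(BJ)/def2-SVP. With that yardstick, the two members are about the same in the share of its change in bond order that C6-C5 has made and the share of its change in bond order that O9-C8 has made, all at the transition state. Taking the methyl member by itself, at the transition state of the methyl member, O9-C8 and C6-C5 are about equally far along. Along the whole path, the transition state is early in both members.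

Then the end of the step, the ring product: `CCN1OC=C(SC)[C@@H]1c1ccccc1` for the methylthio member and `CCN1OC=C(C)[C@@H]1c1ccccc1` for the methyl member. The reaction energy in electronic energy between the separate, relaxed molecules of the two sides at ωB97M-V/def2-TZVP//B3LYP-D3(BJ)/def2-SVP in the gas phase for the methyl member, -44.2 kcal/mol, is higher than that for the methylthio member, -48.0 kcal/mol. For a second look at the barriers, the barrier in electronic energy above the separated molecules at B3LYP-D3(BJ)/def2-SVP in the gas phase for the methyl member, 15.2 kcal/mol, is higher than that for the methylthio member, 9.4 kcal/mol.

And does the O9-C8 distance at the transition state go along with the barrier in this pair?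

In this pair the lower barrier in electronic energy above the separated molecules at ωB97M-V/def2-TZVP//B3LYP-D3(BJ)/def2-SVP in the gas phase goes with the shorter O9-C8 distance at the transition state.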